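Notes to self on this one. The forecaster could see the structures, the bonds that change, the level and the medium; it could see no number of the calculation. The step as drawn: `CCC[N:1]([CH:6]=[O:2])[Si:7](C)(C)C>>CCC/[N:1]=[CH:6]/[O:2][Si:7](C)(C)C`. The step drawn here, read from left to right, is a 1,3-shift of a silyl group from nitrogen to oxygen.

Read the left side. N1 carries three groups: the propyl chain, the formyl carbon C6 and the silicon Si7 with its three methyl groups. C6 bears one hydrogen and the double bond to O2. Now read the right side. Si7 sits on O2, N1-C6 rises to a double bond and C6-O2 drops to a single bond. Si7-N1 breaks and Si7-O2 forms. Nothing leaves the molecule, and the propyl chain stays on N1.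

From these structures alone the forecaster pictured silicon bound to N1 and O2 at once, in a bridged arrangement. It reasoned that silicon would tolerate such hypercoordination. The forecaster thought the price would be the cyclic arrangement and the disruption of the amide. The forecaster expected those two costs to set the height of the barrier. The forecaster expected a near-symmetric bridge at the saddle point. Si7-N1 should be stretched beyond a normal length, and Si7-O2 should still be long. The forecaster assumed the two lengths would be alike. It concluded that the transition state would be central.

Now to the calculation. The path has a single stage, and its saddle point has a single imaginary frequency of 194i cm-1. For the energies a convention comes in: here the level is B3LYP-D3(BJ)/def2-TZVP//B3LYP-D3(BJ)/def2-SVP in the gas phase, energies are told in electronic energy and a barrier is measured from the reactant at its lowest located minimum, save where something else is named. The ends of the step come in with a reaction energy that comes to 2.6 kcal/mol between the reactant and the product, each at its lowest located minimum, in electronic energy at B3LYP-D3(BJ)/def2-TZVP//B3LYP-D3(BJ)/def2-SVP in the gas phase. How high is the climb to the saddle point? With the saddle point and the minima on both sides kept as optimised at B3LYP-D3(BJ)/def2-SVP, the barrier in electronic energy above the reactant at its lowest located minimum in the gas phase comes to 21.3 kcal/mol at B3LYP-D3(BJ)/def2-SVP, 18.9 kcal/mol at B3LYP/6-31G(d), 19.6 kcal/mol at M06-2X/6-31G(d), 20.7 kcal/mol at ωB97X-D/def2-TZVP and 20.8 kcal/mol at B3LYP-D3(BJ)/def2-TZVP. The blind forecast of 25.0 kcal/mol for the barrier in electronic energy above the reactant at its lowest located minimum at B3LYP-D3(BJ)/def2-TZVP//B3LYP-D3(BJ)/def2-SVP in the gas phase proved 4.2 kcal/mol too high.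

On to the geometry, with the bond on the nitrogen side. The reactant has an Si7-N1 distance of 1.81 Å at the reactant end of the path, and the saddle point has an Si7-N1 distance of 2.09 Å at the transition state. The forecast of 2.05 Å for Si7-N1 proved 0.04 Å too short, which counts as a hit. Over on the oxygen side, the product has an Si7-O2 distance of 1.73 Å at the product end of the path, and the optimised saddle point has an Si7-O2 distance of 1.99 Å at the transition state. The forecast of 2.05 Å for Si7-O2 proved 0.06 Å too long, which counts as a hit.

Next, the electron bookkeeping. By bond order is meant the Wiberg bond order in the IAO basis, by charge the IAO charge, at B3LYP-D3(BJ)/def2-SVP. The two bonds to silicon show a bond order of 0.43 for Si7-N1 at the transition state and a bond order of 0.41 for Si7-O2. Along the N1-C6-O2 chain the computed values are a bond order of 1.58 for N1-C6 and a bond order of 1.34 for C6-O2. On the atoms, Si7 has a charge of 1.19 e on Si7 at the reactant end of the path, then a charge of 1.20 e on Si7 at the transition state. N1 has a charge of -0.44 e on N1 at the reactant end of the path, then a charge of -0.35 e on N1 at the transition state. O2 has a charge of -0.48 e on O2 at the reactant end of the path, then a charge of -0.52 e on O2 at the transition state.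

How is the motion over the saddle point shared out? Si7-O2 makes up 56% of the stretching of the two forming and breaking bonds in the imaginary mode, and Si7-N1 makes up 44% of the stretching of the two forming and breaking bonds in the imaginary mode. And how far have the bonds come? Si7-O2 has covered 57% of the way to its product bond order at the transition state, and Si7-N1 has covered 45% of the way to its product bond order. On average the two forming and breaking bonds stand at 51% of their change in bond order. The blind forecast that the transition state would be central holds: this is a central transition state.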